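What can be read off the drawing before any energy is known? In `CC/[CH:8]=[N+:7](/C)[O-:3]` the carbon C8 bears an ethyl group, N7 a methyl group, and O3 the negative formal charge. In `COC[C:4]#[CH:6]` C4 carries the methoxymethyl group and C6 only a hydrogen. C8-C6 forms and O3-C4 forms, which closes the ring of `CC[C@@H]1C=C(COC)ON1C`.

How high should the climb be? The forecaster reasoned that the methoxymethyl group would do little for the alkyne. It reasoned that bending the linear alkyne and giving up the conjugation of the dipole would cost energy, while the open end at C6 and the small alkyl groups should add little penalty. For the reaction energy the forecaster argued that two pi bonds would be traded for two sigma bonds, and that the product should therefore lie well below the reactants.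

A number needs its convention: what follows is electronic energy at ωB97M-V/def2-TZVP on geometries from B3LYP-D3(BJ)/def2-SVP in the gas phase wherever nothing else is named, with each barrier counted from the separated molecules. The saddle point then stands as an 11.8 kcal/mol barrier in electronic energy above the separated molecules at ωB97M-V/def2-TZVP//B3LYP-D3(BJ)/def2-SVP in the gas phase. On the climb, the blind forecast of 17.5 kcal/mol for the barrier in electronic energy above the separated molecules at ωB97M-V/def2-TZVP//B3LYP-D3(BJ)/def2-SVP in the gas phase came out 5.7 kcal/mol too high. For the two sides of the reaction, the blind forecast of -42.0 kcal/mol for the reaction energy in electronic energy between the separate, relaxed molecules of the two sides at ωB97M-V/def2-TZVP//B3LYP-D3(BJ)/def2-SVP in the gas phase came out 9.4 kcal/mol too high.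

What does the kind of energy change? With the vibrations' lowest level counted in, going from electronic energy to electronic energy with zero-point energy at B3LYP-D3(BJ)/def2-SVP in the gas phase moves the barrier, counted from the separated molecules, by 0.8 kcal/mol, which counts as about the same. The enthalpy of activation is the difference in heat content between saddle point and reactants, thermal energy of motion included. Here going from electronic energy to enthalpy at B3LYP-D3(BJ)/def2-SVP in the gas phase moves the barrier, counted from the separated molecules, by 0.4 kcal/mol, which counts as about the same. What of free energy? Going from electronic energy to free energy (harmonic, 1 atm) at B3LYP-D3(BJ)/def2-SVP in the gas phase raises the barrier, counted from the separated molecules, by 13.2 kcal/mol. With the low modes treated otherwise, going from electronic energy to free energy (low modes after Grimme, 1 atm) at B3LYP-D3(BJ)/def2-SVP in the gas phase raises the barrier, counted from the separated molecules, by 14.0 kcal/mol. Changing the standard state leaves a 23.0 kcal/mol barrier in free energy (harmonic, 1 M) above the separated molecules at ωB97M-V/def2-TZVP//B3LYP-D3(BJ)/def2-SVP in the gas phase.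

What do other levels say on the same geometries? Keeping the structures of the saddle point and of the minima on both sides as B3LYP-D3(BJ)/def2-SVP gave them, the barrier in electronic energy above the separated molecules in the gas phase is 6.9 kcal/mol at B3LYP-D3(BJ)/def2-SVP, 5.8 kcal/mol at B3LYP-D3(BJ)/6-31G(d), 9.4 kcal/mol at PBE0-D3(BJ)/def2-TZVP and 11.8 kcal/mol at ωB97M-V/def2-TZVP. And a medium around the molecules? For toluene, going from the gas phase to the SMD (solvation model based on density) continuum model of toluene at B3LYP-D3(BJ)/def2-SVP, in electronic energy, raises the barrier, counted from the separated molecules, by 1.8 kcal/mol. For acetonitrile, going from the gas phase to the SMD (solvation model based on density) continuum model of acetonitrile at B3LYP-D3(BJ)/def2-SVP, in electronic energy, raises the barrier, counted from the separated molecules, by 3.1 kcal/mol.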